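Bonds to track in `C[Si](C)(C)[C:1]1=[CH:8][C:2](=O)[C@@H:7]1C#N>>C[Si](C)(C)/[C:1]([CH:8]=[C:2]=O)=[CH:7]/C#N`: C2-C7 breaks, C2-C8 rises to a double bond, C1-C7 rises to a double bond, and C8-C1 drops to a single bond. The step drawn here, read from left to right, is an electrocyclic ring opening of a cyclobutenone to a vinylketene.

Start with the reactant, `C[Si](C)(C)[C:1]1=[CH:8][C:2](=O)[C@@H:7]1C#N`. Its ring has four atoms, and going round it they run C1, C8, C2, C7 and back to C1. C1 and C8 share the ring double bond. C2 is the carbonyl carbon, with its oxygen outside the ring. C7 is the saturated ring carbon, with one hydrogen and the cyano group, and it is a stereocentre as drawn. C2 and C7 are directly joined, so the carbonyl carbon and the cyano-bearing carbon are neighbours in the ring. C1 carries the trimethylsilyl group and C8 carries one hydrogen.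

Note to self: all four ring bonds change. One of them, C2-C7, breaks, and no new bond forms. The other three keep their atoms and change order. The trimethylsilyl group, the cyano group and the oxygen stay on the atoms they start on.

Now the product, `C[Si](C)(C)/[C:1]([CH:8]=[C:2]=O)=[CH:7]/C#N`. Read it along the chain: oxygen, C2, C8, C1, C7, then the cyano group. C2 has double bonds to the oxygen and to C8, and that is the ketene end. C8 keeps its hydrogen and stands between the ketene carbon and C1. C1, still carrying the trimethylsilyl group, has a single bond to C8 and a double bond to C7. C7 is now an alkene carbon with its hydrogen and the cyano group, and it is no longer a stereocentre. As drawn, the trimethylsilyl and cyano groups stand on opposite sides of the C1-C7 double bond.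

So, at the reacting atoms: C7, one end of the breaking bond, bears the cyano group. C2, the other end, bears the oxygen. C1, next to C7, bears the trimethylsilyl group. C8 bears hydrogen alone.

A bond's progress is the share made of its change in Wiberg bond order from end to end of the path; the energies, electronic, in the gas phase, at B3LYP-D3(BJ)/def2-SVP, count from the minimum at the reactant end of the path. 23.0 kcal/mol is the barrier, -8.1 kcal/mol the reaction energy. At the saddle point C2-C7 measures 2.17 Å (bond order 0.37). 61%: so far the breaking bond has come at the saddle point; over 632 steps of the class, computed alike, the median is 59%, and the middle eight tenths run from 56% to 63%: this step lies inside that span. These steps split at their median reaction energy, -1.5 kcal/mol: the half with the lower reaction energies has its saddle points at a median of 58%, the other half at 60%: in this class the bonds have come less far at the saddle points of the steps with the lower reaction energies; this step is of the half with the lower reaction energies. Its class beside two others computed alike, in the order of their median reaction energies; each gives that median and the median of how far the bonds have come at the saddle points: 166 steps of the kind a 1,3-dipolar cycloaddition of a nitrile ylide to an alkene: -61.9 kcal/mol, 23%; 94 steps of the kind a six-electron ring closure of a dienylketene to a cyclohexa-2,4-dienone: -28.2 kcal/mol, 28%; this step's own class, 632 steps: -1.5 kcal/mol, 59%. At the more reliable ωB97M-V/def2-TZVP the median reaction energy for the 1,3-dipolar cycloaddition of a nitrile ylide to an alkene would be about -70 kcal/mol in place of -61.9 kcal/mol.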